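Six atoms make the ring in which the bonds change, and I start from the drawing: `C1C[C:3](=[CH2:1])[C:2]1=[CH2:5].FC(F)[CH:7]=[O:4]>>FC(F)[C@@H:7]1[CH2:5][C:2]2=[C:3](CC2)[CH2:1][O:4]1`. I walk round that ring: C1, C3, C2, C5, C7, O4. C1 and C5 are the two methylene ends of the diene. C2 and C3 belong to its four-membered ring. C7 and O4 are the carbon and oxygen of the aldehyde group, and C7 carries the difluoromethyl group. The step drawn here, read from left to right, is a hetero-Diels-Alder reaction of a diene with a heterodienophile.

Now the bookkeeping. Two bonds form: C5-C7 and C1-O4. C2-C3 rises to a double bond. C5-C2 and C3-C1 each drop to a single bond. C7-O4 drops to a single bond as well. The transition state is exo.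

What is still open? How high is the saddle point? Which kind of energy do I quote? From which zero do I count?

I fix the convention: unless something else is named, barriers are counted from the separated molecules and given in electronic energy, in the gas phase, at ωB97M-V/def2-TZVP//B3LYP-D3(BJ)/def2-SVP. The calculation finds a barrier that comes to 18.9 kcal/mol in electronic energy above the separated molecules at ωB97M-V/def2-TZVP//B3LYP-D3(BJ)/def2-SVP in the gas phase.

Now I walk through the kinds of energy, one at a time. Zero-point energy is the vibrational energy that a molecule keeps even in its lowest vibrational state. With that term included, I have a barrier that comes to 21.2 kcal/mol in electronic energy with zero-point energy above the separated molecules at ωB97M-V/def2-TZVP//B3LYP-D3(BJ)/def2-SVP in the gas phase. Enthalpy is my next stop, and there I have a barrier that comes to 20.1 kcal/mol in enthalpy above the separated molecules at ωB97M-V/def2-TZVP//B3LYP-D3(BJ)/def2-SVP in the gas phase. Free energy comes next, with a barrier that comes to 34.7 kcal/mol in free energy (harmonic, 1 atm) above the separated molecules at ωB97M-V/def2-TZVP//B3LYP-D3(BJ)/def2-SVP in the gas phase. One more view of that step, this time as a shift. The barrier, counted from the separated molecules, rises by 15.8 kcal/mol when free energy (harmonic, 1 atm) takes the place of electronic energy at B3LYP-D3(BJ)/def2-SVP in the gas phase. Now I treat the low modes separately, and I note a barrier that comes to 34.7 kcal/mol in free energy (low modes after Grimme, 1 atm) above the separated molecules at ωB97M-V/def2-TZVP//B3LYP-D3(BJ)/def2-SVP in the gas phase. Then I change the standard state, and I land on a barrier that comes to 32.8 kcal/mol in free energy (low modes after Grimme, 1 M) above the separated molecules at ωB97M-V/def2-TZVP//B3LYP-D3(BJ)/def2-SVP in the gas phase.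

Now the zero itself. Do I count from the two separated molecules, or from the complex that they form? The complex is the minimum at the reactant end of the path. Counted from there, the step has a barrier that comes to 22.4 kcal/mol in electronic energy above the complex of the two partners at ωB97M-V/def2-TZVP//B3LYP-D3(BJ)/def2-SVP in the gas phase. For free energy from that same minimum, I note a barrier that comes to 25.8 kcal/mol in free energy (low modes after Grimme, 1 atm) above the complex of the two partners at ωB97M-V/def2-TZVP//B3LYP-D3(BJ)/def2-SVP in the gas phase.

How far apart do the two zeros lie? Counted from the complex of the two partners the barrier in electronic energy at B3LYP-D3(BJ)/def2-SVP in the gas phase is 6.2 kcal/mol higher than counted from the separated molecules. One caution: in a basis of this size each partner borrows the other's basis functions once the two are close, which lowers the complex and the transition state by a few kcal/mol against the separated molecules (basis-set superposition).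

Where does the step lead? The path ends with a reaction energy that comes to -22.8 kcal/mol in electronic energy between the minima at the two ends of the path at B3LYP-D3(BJ)/def2-SVP in the gas phase. The step shows a reaction energy that comes to -25.1 kcal/mol in electronic energy between the minima at the two ends of the path at ωB97M-V/def2-TZVP//B3LYP-D3(BJ)/def2-SVP in the gas phase.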